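How high is the barrier when one aromatic ring has to swing past its neighbour, edge against edge? This discussion takes up a set of biaryl compounds and reads each drawing before it turns to any energy. In each the step is a rotation around the bond between two aromatic rings, by way of the flat form. The atoms flanking the axis, and the groups they carry, are the first things to read from each structure. The source of both geometries and energies is OrbMol v2, a neural network potential.

We begin with `CC1(C)C[C@@H]2C[C@@](C)(CN2C(=O)c2c[c:2]([O:6]C)[c:4](-[c:1]3[cH:3]ccc[c:7]3-[c:8]3ccccc3)[cH:5]c2)C1`, case A. Its axis C4-C1 joins a pair of benzene rings. The ring holding C4 carries, para to C4, a carbonyl group, and that carbonyl forms an amide with the nitrogen of a bridged bicyclic amine whose carbon frame bears methyl groups. This amide and its bridge stand well away from the axis, on the far edge of the ring. Of the four atoms beside the axis of case A, C7 bears an aryl ring, C3 bears a hydrogen, C2 bears a methoxy group and C5 bears a hydrogen. The path located here pairs the edges in one particular way. At the transition state C2 of case A faces C3 and C5 faces C7. Where C2 of case A passes C3, the nearest approach is O6···H3 at 1.93 Å. At the transition state the angle between the two ring planes of case A comes to 1°; it is about 65° before the turn and about 65° after the turn. C7-C8 of case A turns as well on the way.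

Next comes `COc1cc[c:13]([O:16]C)[c:12](-[c:14]2[cH:10]c(-c3ccc(Cl)cc3)n[n:11]2-[c:17]2ccccc2)[cH:18]1`, case B. Here the axis C12-C14 joins a benzene ring to a pyrazole ring. The benzene ring holds a further ether group para to C13, and the pyrazole carbon bonded to C10 carries a para-chlorophenyl ring, while C17 opens a plain phenyl ring. Of the four atoms beside the axis of case B, C13 bears a methoxy group, C18 bears a hydrogen, N11 bears an aryl ring and C10 bears a hydrogen. Following the path through the plane, we find this pairing of edges. At the transition state C13 of case B faces C10 and C18 faces N11. On the edge where C13 of case B faces C10, the closest contact at the saddle point is O16···H10 at 2.16 Å. The twist of one ring against the other of case B reads 0° at the saddle, against about 45° before the turn and about 50° after the turn. A turn about N11-C17 of case B comes with the motion.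

Last stands `CCCNc1nc[c:19](-[c:24]2ccn[cH:20][c:21]2-[c:22]2[cH:25]ccc[c:26]2[CH:23](C)C)s1`, case C. Its axis C21-C22 joins a pyridine ring, with the ring nitrogen bonded to C20, to a benzene ring. C19 belongs to a thiazole ring, and the thiazole carbon between sulfur and nitrogen carries a propylamino group. Of the four atoms beside the axis of case C, C20 bears a hydrogen, C24 bears an aryl ring, C25 bears a hydrogen and C26 bears a branched alkyl carbon. Going through the plane brings C24 of case C past C25 and C20 past C26. At the saddle point, where C24 of case C meets C25, C19···H25 is down to 2.11 Å. Before the turn the angle between the two ring planes of case C is about 70°, at the transition state 1°, after the turn about 75°. A turn about C19-C24 of case C comes with the motion, and a turn about C26-C23 of case C comes with the motion.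

A single saddle point was computed for each molecule, and others may exist. How do the barriers rank? The potential imitates ωB97M-V with def2-TZVPD. All figures below belong to that one level of calculation. Counting starts at the first minimum, in gas-phase electronic energy. On that footing the calculation gives a barrier of 5.0 kcal/mol for case B and a climb of 14.9 kcal/mol to the saddle point for case A. The set closes with a saddle point 22.4 kcal/mol above the start for case C. Each barrier comes from one starting conformer only. The end of case A lies 1.4 kcal/mol above the start, and the end minus the start of case B comes to 0.1 kcal/mol, and the two count as level. The barriers rise in the order case B, case A, case C. The step of case C ends 1.5 kcal/mol above its start. These are different molecules, so a gap in barrier need not come from the axis alone.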